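A formyl group sits on each side of the nitrogen-oxygen link in the reactant `O=[CH:4][NH:8]O[CH:3]=[O:6]`: C4 with its carbonyl oxygen is bonded to N8, and C3 with its carbonyl oxygen O6 is bonded to the unlabelled oxygen that N8 also carries. The step is drawn as `O=[CH:4][NH:8]O[CH:3]=[O:6]>>O=[CH:4][O:6][CH:3]1O[NH:8]1`. Steps of two public data sets, computed anew, with the same pattern of forming, breaking and order-changing bonds between the same elements make up its class. N8 bears one hydrogen, and C3 and C4 bear one hydrogen each. Read from the nitrogen, the reactant is a formamide; read from C3, it is a formate ester of the oxygen on N8. Four bonds change, all among N8, C3, C4 and O6. The amide bond N8-C4 breaks. The new bond C4-O6 forms, joining the formyl carbon C4 to the carbonyl oxygen of the other formyl group. The new bond N8-C3 forms, and C3-O6 drops to a single bond. The carbonyl oxygen on C4, the unlabelled oxygen and all three hydrogens keep their places: the nitrogen-oxygen link and the bond from that oxygen to C3 stand on both sides of the reaction. At the saddle point the reacting atoms form a ring of four atoms: N8, C3, O6 and C4. The product `O=[CH:4][O:6][CH:3]1[NH:8]O1` holds a new three-membered ring of C3, N8 and the unlabelled oxygen; C3 now bears N8, that oxygen, its hydrogen and O6, and O6 carries the formyl group of C4. Electronic energies in the gas phase, barriers from the minimum at the reactant end of the path; both levels on geometries from B3LYP-D3(BJ)/def2-SVP. Between B3LYP/def2-SVP and B3LYP-D3(BJ)/def2-SVP this step's barrier moves by -0.6 kcal/mol: from 67.2 kcal/mol to 66.6 kcal/mol. For that change the class's median is -0.3 kcal/mol over 96 steps computed alike; eight of ten lie between -1.0 kcal/mol and +0.2 kcal/mol; this step lies inside that span. The class's median move, -0.3 kcal/mol, is small: what counts on a next step of this class computed alike is the allowance: the barrier at B3LYP/def2-SVP with the median added came within 0.7 kcal/mol of the barrier at B3LYP-D3(BJ)/def2-SVP in eight of ten or more of these steps. For this step the sum is 66.9 kcal/mol and the barrier at B3LYP-D3(BJ)/def2-SVP 66.6 kcal/mol: 0.3 kcal/mol apart, within the allowance; without the median added the miss is 0.6 kcal/mol; this step is one of the 96 steps counted.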